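Picture what the forecaster had in front of it: the drawn reactant `C/[CH:8]=[N:6]/[C:7](C)(C)[CH:5](C)C`, the two drawn products `C[C-:8]=[N+:6]=[C:7](C)C` and `C[CH2:5]C`, and the bonds that change. What did it lack? Every calculated length, every bond order, every energy.

Read the drawing yourself. H8 sits on the imine carbon C8. C8 is doubly bonded to N6, and N6 carries the quaternary carbon C7. C7 in turn carries C5, the central carbon of an isopropyl group. In the step C8-H8 breaks, C7-C5 breaks and C5-H8 forms. The isopropyl group thus leaves as propane, and what remains is a carbon-nitrogen-carbon chain drawn with a negative formal charge on C8 and a positive one on N6.

How did the forecast run from there? The forecaster reasoned that the charged product would be a high-energy species. It reasoned that the methyl groups would give little help with breaking a carbon-carbon bond and a carbon-hydrogen bond in the same event. The forecaster pictured the hydrogen passing through a cyclic arrangement of H8, C8, N6, C7 and C5, and it thought that this geometry would add to the cost. The barrier was therefore expected to lie above that of ordinary pericyclic fragmentations. The forecaster argued that the products should lie above the reactant, so the transition state should look like them. It expected C7-C5 to be strongly stretched at that point and C5-H8 to be fairly short already.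

Now to the calculation, geometry to begin with. Where does the carbon-carbon bond start out? The optimised reactant has C7-C5 measuring 1.57 Å at the reactant end of the path. At the saddle point you find C7-C5 measuring 2.54 Å at the transition state. On this distance, the forecast of 2.12 Å for C7-C5 was 0.42 Å too short.

And the hydrogen? It leaves from C8-H8 measuring 1.10 Å at the reactant end of the path. The saddle point shows C8-H8 measuring 1.37 Å at the transition state, and toward its new partner C5-H8 measuring 1.42 Å. The forecast of 1.48 Å for C5-H8 was 0.06 Å too long, which counts as a hit.

How far have the bonds come by then? A word on the measures: the charges are IAO charges and the bond orders are of Wiberg's kind, in the IAO basis, at B3LYP-D3(BJ)/def2-SVP. By that count, C7-C5 has made 68% of its change in bond order at the transition state. For the two bonds to the hydrogen, C8-H8 has made 46% of its change in bond order, and C5-H8 has made 47% of its change in bond order. Over the set, the three forming and breaking bonds have made 54% of their change in bond order on average. As to where that places the saddle point along the path, the blind forecast that the transition state would be late does not hold: the saddle point is central.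

That leaves the energy, and you need the convention for it: what follows is electronic energy at M06-2X/def2-TZVP on geometries from B3LYP-D3(BJ)/def2-SVP in the gas phase wherever nothing else is named, with each barrier counted from the minimum at the reactant end of the path. Between its two ends the path shows a reaction energy in electronic energy between the minima at the two ends of the path at M06-2X/def2-TZVP//B3LYP-D3(BJ)/def2-SVP in the gas phase that comes to 38.1 kcal/mol. How high is the climb? The calculation gives a barrier in electronic energy above the minimum at the reactant end of the path at M06-2X/def2-TZVP//B3LYP-D3(BJ)/def2-SVP in the gas phase that comes to 79.1 kcal/mol. Set against this number, the blind forecast of 56.0 kcal/mol for the barrier in electronic energy above the minimum at the reactant end of the path at M06-2X/def2-TZVP//B3LYP-D3(BJ)/def2-SVP in the gas phase was 23.1 kcal/mol too low.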